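All four paths start from the same pair. I write them down: the diene `Cl[C:1]1=[CH:6][CH:8]=[CH:3]C1` and the aldehyde `FC[CH:5]=[O:7]`. C1 carries the chlorine. C3 is the other end of the diene. A methylene links C1 and C3, and the ring has five atoms. C5 is the carbonyl carbon and carries the fluoromethyl group. O7 is the carbonyl oxygen. Each path joins the two ends of the diene to C5 and O7. Two bonds form in each. I fix the rest of the change as well. C1-C6 drops to a single bond. C8-C3 drops to a single bond. C6-C8 rises to a double bond. C5-O7 drops to a single bond. In all four, the reacting atoms form a ring of six atoms at the transition state.

Now the fork. I see two choices. One choice is which end of the diene meets which atom. In the ortho paths, C1-C5 forms and C3-O7 forms. The exo ortho path is drawn as `Cl[C:1]1=[CH:6][CH:8]=[CH:3]C1.FC[CH:5]=[O:7]>>FC[C@H:5]1[C@@:1]2(Cl)C[C@H:3]([CH:8]=[CH:6]2)[O:7]1`. In the meta paths, C3-C5 forms and C1-O7 forms. The endo meta path is drawn as `Cl[C:1]1=[CH:6][CH:8]=[CH:3]C1.FC[CH:5]=[O:7]>>FC[C@H:5]1[C@@H:3]2C[C@@:1](Cl)([CH:6]=[CH:8]2)[O:7]1`. The other choice goes by name, endo or exo. Endo ortho shares its new bonds with exo ortho and leads to `FC[C@H]1O[C@H]2C=C[C@]1(Cl)C2`. Exo meta shares its new bonds with endo meta and leads to `FC[C@H]1O[C@]2(Cl)C=C[C@H]1C2`. That makes four paths.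

What do I need to settle? How far has each new bond come at its transition state? How high is each barrier? What gap separates the paths that share their bonds?

I begin with the bonds. By bond order is meant the Wiberg bond order in the IAO basis, at B3LYP-D3(BJ)/def2-SVP. I take exo ortho now. Its optimised structure has lengths of 2.02 Å for C1-C5 and 2.04 Å for C3-O7 at the transition state of the exo ortho path. C1-C5 has covered 51% of the way to its product bond order, and C3-O7 has covered 38% of the way to its product bond order.

On to endo meta. The atoms pair differently here. The calculation finds lengths of 1.92 Å for C3-C5 and 2.14 Å for C1-O7 at the transition state of the endo meta path. C3-C5 has covered 55% of the way to its product bond order, and C1-O7 has covered 31% of the way to its product bond order.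

Endo ortho is next. In the computed structure I read lengths of 1.98 Å for C1-C5 and 2.05 Å for C3-O7 at the transition state of the endo ortho path. C1-C5 has covered 51% of the way to its product bond order, and C3-O7 has covered 38% of the way to its product bond order.

Exo meta is the fourth. Its optimised structure shows lengths of 1.91 Å for C3-C5 and 2.17 Å for C1-O7 at the transition state of the exo meta path. C3-C5 has covered 56% of the way to its product bond order, and C1-O7 has covered 30% of the way to its product bond order.

All four structures are in place. Now I need their heights. Energies are given in electronic energy at ωB97M-V/def2-TZVP//B3LYP-D3(BJ)/def2-SVP in the gas phase and a barrier is counted from the separated molecules, unless something else is named. I line the four barriers up: in rising order of the barrier in electronic energy above the separated molecules at ωB97M-V/def2-TZVP//B3LYP-D3(BJ)/def2-SVP in the gas phase: the endo meta path, 16.2 kcal/mol; the exo meta path, 17.7 kcal/mol, and the endo ortho path, 17.9 kcal/mol, about the same; the exo ortho path, 21.0 kcal/mol.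

The two meta paths share their bonds, and I compare them directly. The endo meta path is favoured over the exo meta path, of the paths computed. For this pair, the barrier in electronic energy above the separated molecules at ωB97M-V/def2-TZVP//B3LYP-D3(BJ)/def2-SVP in the gas phase of the endo meta path lies 1.5 kcal/mol below that of the exo meta path. Across the fork, the barrier in electronic energy above the separated molecules at ωB97M-V/def2-TZVP//B3LYP-D3(BJ)/def2-SVP in the gas phase of the endo meta path lies 1.7 kcal/mol below that of the endo ortho path. For the other ortho path, the barrier in electronic energy above the separated molecules at ωB97M-V/def2-TZVP//B3LYP-D3(BJ)/def2-SVP in the gas phase of the endo meta path lies 4.8 kcal/mol below that of the exo ortho path.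

Which new bond has come further in the meta paths? At the transition state of the endo meta path, C3-C5 is further along than C1-O7. C3-C5 is further along than C1-O7 at the transition state of the exo meta path.

Where does each transition state stand between the reactants and the product? The transition state is central in all four paths.

That leaves the product side, and I keep the same sequence of paths. I start with a reaction energy of -14.6 kcal/mol in electronic energy between the separate, relaxed molecules of the two sides at ωB97M-V/def2-TZVP//B3LYP-D3(BJ)/def2-SVP in the gas phase on the exo ortho path. Next comes a reaction energy of -15.6 kcal/mol in electronic energy between the separate, relaxed molecules of the two sides at ωB97M-V/def2-TZVP//B3LYP-D3(BJ)/def2-SVP in the gas phase on the endo meta path. Then I read a reaction energy of -14.0 kcal/mol in electronic energy between the separate, relaxed molecules of the two sides at ωB97M-V/def2-TZVP//B3LYP-D3(BJ)/def2-SVP in the gas phase on the endo ortho path. I finish with a reaction energy of -15.1 kcal/mol in electronic energy between the separate, relaxed molecules of the two sides at ωB97M-V/def2-TZVP//B3LYP-D3(BJ)/def2-SVP in the gas phase on the exo meta path.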